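The forecaster pictured the step from its structures alone: `Nc1nc(N2CC(C2)[N:4](C)CCC[CH2:6][Br:3])cc(NCCC(C)(C)C)n1>>[N+:4]1([CH2:6]CCC1)(C)C1CN(c2nc(N)nc(c2)NCCC(C)(C)C)C1.[Br-:3]`. The forecaster thought of a tertiary amine nitrogen, N4, reaching back along its own chain to attack C6 from the back side.

The drawing shows a ring closure in which an amine drives out bromide from its own chain.

In the product, a five-membered ring holds the nitrogen that bears the methyl group, and the bromine stands apart as bromide.

How high should the barrier be? The forecaster reasoned that a neutral molecule becoming a cation paired with a bromide anion would separate charge. It expected nothing in the gas phase to ease those developing charges. That should raise the barrier.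

What should hold it down? The forecaster argued that bromide should be a good leaving group. It judged N4 a reasonably basic amine. The tether should also remove most of the entropy cost, and C6 should be open to attack. The forecaster judged that the aminopyrimidine would lie too far away to help much. It concluded that tethering and a good amine should put the barrier below those of intermolecular reactions of this type.

What should the transition state look like? The forecaster reasoned that the gas phase would require considerable stretching of the carbon-bromine bond before the ion pair could be stabilised. It expected N4-C6 to be clearly longer there than the final bond.

The source of coordinates and energies is OrbMol v2, a neural network potential. Barriers count from the starting minimum, in gas-phase free energy (298 K, 1 atm, low modes after Grimme).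

How high is the climb? The calculation finds a barrier of 25.7 kcal/mol. The blind forecast of 23.0 kcal/mol for the barrier came out 2.7 kcal/mol too low. The step as a whole carries a 5.0 kcal/mol reaction energy from the first minimum to the last, where the products lie together as an ion pair. The path began from a single starting conformer.

How far have the two bonds changed at the saddle point? Bond orders are of Wiberg's kind, taken from GFN2-xTB. The computed structure shows N4-C6 with a bond order of 0.35 at the saddle point, alongside C6-Br3 with a bond order of 0.53.

Now the bond that breaks. The reactant shows C6-Br3 of length 1.95 Å in the path's first minimum, and the saddle point shows C6-Br3 at 2.52 Å at the saddle. The guess of 2.58 Å for C6-Br3 lay 0.06 Å too long.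

What of the new bond? The product has N4-C6 measuring 1.51 Å at the product end, and the saddle point has N4-C6 measuring 1.99 Å at the saddle. The forecast of 2.04 Å for N4-C6 proved 0.05 Å too long. The potential imitates ωB97M-V in def2-TZVPD. The uphill reaction energy belongs to the gas phase. A polar solvent stabilises the ammonium and bromide ions, and there such a ring closure runs downhill.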